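In the ketene `O=[C:4]=[CH:1]Cl` the terminal carbon C1 carries a chlorine and a hydrogen, while the central carbon C4 is doubly bonded to C1 on one side and to an oxygen on the other. In the aldehyde `CC[CH:6]=[O:2]` the carbon C6 bears an ethyl group and a hydrogen and is doubly bonded to O2. The product `CC[C@H:6]1[C@@H:1](Cl)[C:4](=O)[O:2]1` is a four-membered lactone. The new bonds are C1-C6 and C4-O2, both made in the same step. C1-C4 drops to a single bond. C6-O2 drops to a single bond as well.

The forecaster reasoned that the aldehyde oxygen would attack the central ketene carbon as a weak donor, with no catalyst to help. It reasoned that the chlorine should ease this attack by stabilising negative charge on the ketene terminus, and that the ethyl group should make the oxygen a slightly better donor. The forecaster concluded that the climb would stay costly without a catalyst. For the energy of reaction, the forecaster argued that trading two pi bonds for two sigma bonds and an ester carbonyl should release energy, and that the small ring should take back part of the gain.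

Before any energy is quoted, its convention has to be fixed: the level is ωB97M-V/def2-TZVP//B3LYP-D3(BJ)/def2-SVP in the gas phase and the energies are given in electronic energy, unless something else is named; a barrier is counted from the separated molecules. For this saddle point the calculation gives a barrier in electronic energy above the separated molecules at ωB97M-V/def2-TZVP//B3LYP-D3(BJ)/def2-SVP in the gas phase that comes to 17.7 kcal/mol. On the height of the climb, the blind forecast of 29.0 kcal/mol for the barrier in electronic energy above the separated molecules at ωB97M-V/def2-TZVP//B3LYP-D3(BJ)/def2-SVP in the gas phase lies 11.3 kcal/mol over the calculated value. Across the whole step the computed result is a reaction energy of -37.6 kcal/mol in electronic energy between the separate, relaxed molecules of the two sides at ωB97M-V/def2-TZVP//B3LYP-D3(BJ)/def2-SVP in the gas phase. The blind forecast of -21.0 kcal/mol for the reaction energy in electronic energy between the separate, relaxed molecules of the two sides at ωB97M-V/def2-TZVP//B3LYP-D3(BJ)/def2-SVP in the gas phase lies 16.6 kcal/mol over the calculated value.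

The same saddle point can be quoted with other numbers: keeping the structures of the saddle point and of the minima on both sides as B3LYP-D3(BJ)/def2-SVP gave them, the barrier in electronic energy above the separated molecules in the gas phase is 13.7 kcal/mol at B3LYP-D3(BJ)/def2-SVP, 11.9 kcal/mol at PBE0-D3(BJ)/def2-SVP, 19.6 kcal/mol at ωB97X-D/def2-TZVP and 17.7 kcal/mol at ωB97M-V/def2-TZVP. Against the level of the geometry, in electronic energy in the gas phase, the change from B3LYP-D3(BJ)/def2-SVP to PBE0-D3(BJ)/def2-SVP//B3LYP-D3(BJ)/def2-SVP lowers the barrier, counted from the separated molecules, by 1.8 kcal/mol. With the other functional, in electronic energy in the gas phase, the change from B3LYP-D3(BJ)/def2-SVP to ωB97X-D/def2-TZVP//B3LYP-D3(BJ)/def2-SVP raises the barrier, counted from the separated molecules, by 5.9 kcal/mol. The medium comes last: going from the gas phase to a conductor-like polarizable continuum model of toluene at B3LYP-D3(BJ)/def2-SVP, in electronic energy, moves the barrier, counted from the separated molecules, by 0.4 kcal/mol, which counts as about the same. Likewise, going from the gas phase to a conductor-like polarizable continuum model of acetonitrile at B3LYP-D3(BJ)/def2-SVP, in electronic energy, moves the barrier, counted from the separated molecules, by 0.6 kcal/mol, which counts as about the same.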